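`C/[N:8]=[CH:2]/[CH:1]=[C:6](/C(F)(F)F)[O:4][C:5](C)=O>>C[N:8](/[CH:2]=[CH:1]\[C:6](C(F)(F)F)=[O:4])[C:5](C)=O`

`C/[N:8]=[CH:2]/[CH:1]=[C:6](/c1cccc(F)c1)[O:4][C:5](C)=O>>C[N:8](/[CH:2]=[CH:1]\[C:6](c1cccc(F)c1)=[O:4])[C:5](C)=O`

As drawn, from left to right, either reaction is a 1,5-shift of an acyl group from oxygen to nitrogen.

The trifluoromethyl member and the 3-fluorophenyl member share one reacting skeleton: a chain of four atoms, N8, C2, C1 and C6, with a methyl group on N8 and an acetyloxy group on C6. Each reactant is an imine joined through C1 to an enol ester. N8-C2 and C1-C6 are drawn as double bonds and C2-C1 as a single bond, while O4 links C6 to the carbonyl carbon C5, which also bears a methyl group and a carbonyl oxygen. Each reaction makes one new bond and breaks one: N8-C5 forms and O4-C5 breaks. In the same step, C2-C1 and C6-O4 each rise to a double bond, and N8-C2 and C1-C6 each drop to a single bond. One group differs, and it stands on C6: the trifluoromethyl member carries a trifluoromethyl group there, and the 3-fluorophenyl member a 3-fluorophenyl group. C6 is bonded directly to O4, the atom that parts from C5, and C6 itself keeps the same three neighbours. The changed group therefore sits next to a reacting atom, on neither end of the bond that forms or the bond that breaks. Each product is a ketone, with O4 as its oxygen and C6 as its carbonyl carbon, still bearing the changed group. N8 becomes an amide nitrogen, bonded to its methyl group, to C2 and to the acetyl carbon C5.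

Two barriers that lie 1.0 kcal/mol or less apart count as too close to call; the barriers are given in electronic energy, all of them at B3LYP-D3(BJ)/def2-SVP; the energies in both media rest on the geometries optimised in the gas phase; a barrier means, for both members, the height above the reactant at its lowest located minimum.

In the gas phase the barrier is 9.0 kcal/mol for the trifluoromethyl member and 7.5 kcal/mol for the 3-fluorophenyl member: the two lie 1.5 kcal/mol apart, and the 3-fluorophenyl member has the lower barrier.

In a conductor-like polarizable continuum model of acetonitrile one finds a barrier of 6.5 kcal/mol for the trifluoromethyl member and of 6.7 kcal/mol for the 3-fluorophenyl member: 0.2 kcal/mol apart, and so too close to call.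

The change from the gas phase to the conductor-like model of acetonitrile moves the trifluoromethyl member's barrier by -2.5 kcal/mol and the 3-fluorophenyl member's by -0.8 kcal/mol; the 3-fluorophenyl member's barrier less the trifluoromethyl member's makes a gap of -1.5 kcal/mol before the change and of +0.2 kcal/mol after, a move of 1.7 kcal/mol.

For the 151 pairs counted in this class, which 137 reactions make up, by size, the median move is 1.1 kcal/mol for a barrier and 0.7 kcal/mol for a gap, and eight gaps of ten move by 1.5 kcal/mol or less; of the 92 pairs with a called gap in the gas phase the order is the same in the conductor-like model of acetonitrile for 83, the other way round for none and too close to call for 9; the class's count takes in this pair too.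

For a further pair of this class, the gap in the gas phase stands for the gap in the conductor-like model of acetonitrile, give or take 1.5 kcal/mol in eight cases of ten; a barrier by itself moves by 1.1 kcal/mol in the median, more than a gap (0.7 kcal/mol) but less than twice as far; the 1.5 kcal/mol comes from the spread of the gaps' moves and says nothing of the error of the continuum model.

This pair's own move of the gap, 1.7 kcal/mol, lies beyond the 1.5 kcal/mol that covers eight cases of ten; and the order that is called in the gas phase cannot be called in the conductor-like model of acetonitrile.

How often such an estimate holds was counted on some computed cases of the class; for further cases it may hold less often.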